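Start with the drawing, `N#Cc1cccc(-c2cccc(-[c:5]3[n:3][s:6][c:8](=O)[o:2]3)c2)c1>>N#Cc1cccc(-c2cccc([C:5]#[N+:3][S-:6])c2)c1.O=[C:8]=[O:2]`. The left side is built around a five-membered ring. Going round it, the atoms run C5, N3, S6, C8, O2 and back to C5. C5 carries the aryl group: a phenyl ring bearing a second phenyl ring, and the cyano group sits on that outer ring. C5 is thus bonded to both ring neighbours, N3 and O2, as well as to this aryl group. C8 lies between S6 and O2 and carries the carbonyl oxygen. N3, S6 and O2 have no substituents of their own.

As drawn, from left to right, this step is a loss of carbon dioxide from a 1,3,4-oxathiazol-2-one to a nitrile sulfide. Two bonds break: C5-O2 and S6-C8. C8 leaves with O2 and the carbonyl oxygen as carbon dioxide, and C8-O2 rises to a double bond. On the other product, the aryl group stays on C5, C5 and N3 are drawn with a triple bond, and S6 stays on N3. That product is drawn with a plus charge on N3 and a minus charge on S6.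

The saddle point and the minima on both sides were optimised at B3LYP-D3(BJ)/def2-SVP. Every other level here is a single point on those structures. What does it cost to reach the saddle point? And what number does each level put on that cost?

For the energies, barriers are counted from the reactant at its lowest located minimum; unless something else is named they are given in electronic energy, in the gas phase, at B3LYP-D3(BJ)/def2-SVP. The calculation starts with a 34.0 kcal/mol barrier in electronic energy above the reactant at its lowest located minimum at B3LYP-D3(BJ)/def2-SVP in the gas phase. The first single point comes to a 38.2 kcal/mol barrier in electronic energy above the reactant at its lowest located minimum at ωB97X-D/6-311+G(d,p)//B3LYP-D3(BJ)/def2-SVP in the gas phase. The second comes to a 40.9 kcal/mol barrier in electronic energy above the reactant at its lowest located minimum at ωB97X-D/def2-TZVP//B3LYP-D3(BJ)/def2-SVP in the gas phase.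

A chemist also asks what the whole step costs, from the ring compound to the two products. The geometry's own level has a reaction energy of 15.0 kcal/mol in electronic energy between the separate, relaxed molecules of the two sides at B3LYP-D3(BJ)/def2-SVP in the gas phase. The first single point has a reaction energy of 15.1 kcal/mol in electronic energy between the separate, relaxed molecules of the two sides at ωB97X-D/6-311+G(d,p)//B3LYP-D3(BJ)/def2-SVP in the gas phase. The second has a reaction energy of 17.2 kcal/mol in electronic energy between the separate, relaxed molecules of the two sides at ωB97X-D/def2-TZVP//B3LYP-D3(BJ)/def2-SVP in the gas phase.

Back to the barrier: how far does each single point stand from the starting level? Taking the same order, set against B3LYP-D3(BJ)/def2-SVP, ωB97X-D/6-311+G(d,p)//B3LYP-D3(BJ)/def2-SVP raises the barrier, counted from the reactant at its lowest located minimum, by 4.2 kcal/mol, both in electronic energy in the gas phase. For the second single point, set against B3LYP-D3(BJ)/def2-SVP, ωB97X-D/def2-TZVP//B3LYP-D3(BJ)/def2-SVP raises the barrier, counted from the reactant at its lowest located minimum, by 6.9 kcal/mol, both in electronic energy in the gas phase.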